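In `C[Si](C)(C)[CH:1]=[N+:6]=[N-:7]` the carbon C1 bears a trimethylsilyl group and one hydrogen and is joined through N6 to the terminal nitrogen N7. In `[CH2:9]=[CH:5]COC` the alkene carbon C5 carries the methoxymethyl group, whereas C9 is an unsubstituted methylene end. The product `COC[C@H:5]1[CH2:9][N:7]=[N:6][C@@H:1]1[Si](C)(C)C` is a ring of five atoms in which the new bonds C1-C5 and N7-C9 form, so the silyl-bearing carbon ends up next to the carbon that carries the ether side chain.

The forecaster reasoned that the methoxymethyl group does not conjugate with the alkene and would do nothing much to ease the addition. It reasoned further that placing the trimethylsilyl group beside the substituted alkene carbon should make the climb harder than for an unsubstituted pair of partners. The silyl group was expected to stabilise the diazo reactant a little and to give no acceleration. The forecaster argued that trading two pi bonds for two sigma bonds should release much energy, and that eclipsing in the product ring would take a small part of it back.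

For the numbers, energies are given in electronic energy at ωB97M-V/def2-TZVP//B3LYP-D3(BJ)/def2-SVP in the gas phase, unless something else is named, and a barrier is counted from the separated molecules. At the saddle point, where the reacting atoms form a ring of five atoms, the calculation finds a barrier in electronic energy above the separated molecules at ωB97M-V/def2-TZVP//B3LYP-D3(BJ)/def2-SVP in the gas phase that comes to 16.0 kcal/mol. As to the height of this climb, the blind forecast of 19.0 kcal/mol for the barrier in electronic energy above the separated molecules at ωB97M-V/def2-TZVP//B3LYP-D3(BJ)/def2-SVP in the gas phase lies 3.0 kcal/mol over the calculated value. The product side closes the balance with a reaction energy in electronic energy between the separate, relaxed molecules of the two sides at ωB97M-V/def2-TZVP//B3LYP-D3(BJ)/def2-SVP in the gas phase that comes to -34.7 kcal/mol. The blind forecast of -32.0 kcal/mol for the reaction energy in electronic energy between the separate, relaxed molecules of the two sides at ωB97M-V/def2-TZVP//B3LYP-D3(BJ)/def2-SVP in the gas phase lies 2.7 kcal/mol over the calculated value.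

The starting point of the count is the next thing to vary. The two partners form a complex on their way to the saddle point, and taking it as the zero leads to a barrier in electronic energy above the complex of the two partners at ωB97M-V/def2-TZVP//B3LYP-D3(BJ)/def2-SVP in the gas phase that comes to 19.5 kcal/mol.

The level of theory comes next, with all geometries kept as they are: on the geometries optimised at B3LYP-D3(BJ)/def2-SVP, the saddle point's and those of the minima on both sides, the barrier in electronic energy above the separated molecules in the gas phase comes to 10.8 kcal/mol at B3LYP-D3(BJ)/def2-SVP, 14.6 kcal/mol at B3LYP-D3(BJ)/def2-TZVP, 13.4 kcal/mol at PBE0-D3(BJ)/def2-TZVP and 16.0 kcal/mol at ωB97M-V/def2-TZVP. Against the level of the geometry, in electronic energy in the gas phase, the change from B3LYP-D3(BJ)/def2-SVP to B3LYP-D3(BJ)/def2-TZVP//B3LYP-D3(BJ)/def2-SVP raises the barrier, counted from the separated molecules, by 3.8 kcal/mol. With the other functional, in electronic energy in the gas phase, the change from B3LYP-D3(BJ)/def2-SVP to PBE0-D3(BJ)/def2-TZVP//B3LYP-D3(BJ)/def2-SVP raises the barrier, counted from the separated molecules, by 2.6 kcal/mol.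

The medium is the remaining variable. For the first continuum, going from the gas phase to a conductor-like polarizable continuum model of toluene at B3LYP-D3(BJ)/def2-SVP, in electronic energy, moves the barrier, counted from the separated molecules, by 1.0 kcal/mol, which counts as about the same. For the second, going from the gas phase to a conductor-like polarizable continuum model of acetonitrile at B3LYP-D3(BJ)/def2-SVP, in electronic energy, raises the barrier, counted from the separated molecules, by 1.7 kcal/mol.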